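Let us put the two molecules on the board: `CC(=O)C=C=O` and the ketone `CC(=O)C(C)C`. Beside that ketone we write the one it is compared with, `CC(=O)C(F)(F)F`. Both ketones carry a methyl group on the carbonyl carbon, and the second group on that carbon is what we change: isopropyl in one member, trifluoromethyl in the other. With the labels in place, we draw the isopropyl reaction as `C[C:10](=[O:5])[CH:9]=[C:8]=[O:2].CC(C)[C:3](C)=[O:7]>>CC(C)[C@@:3]1(C)[O:5][C:10](C)=[CH:9][C:8](=[O:2])[O:7]1`. The carbonyl carbon of the ketone is C3 and its oxygen is O7. In the other molecule, O5 is the oxygen of the acetyl carbonyl, and C8 is the central ketene carbon, which carries O2. Two bonds form, O5-C3 and C8-O7. The group we changed therefore sits directly on an atom that gains a bond.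

What should a change on C3 do? The forecaster reasoned that the isopropyl group would leave C3 a poor electrophile. The forecaster reasoned that the trifluoromethyl group would strongly deplete C3, and it argued that O5 would then reach C3 more easily. It also expected O7 to lose some donor character in that ketone. The forecaster judged that this loss would matter less than the gain at C3, because the central carbon C8 should be electrophilic enough for the contact with O7 to be undemanding. The forecaster expected the trifluoromethyl member to have the lower barrier, and it guessed a definite size for the gap.

Before any energy, the convention: barriers are counted from the separated molecules; unless something else is named they are given in electronic energy, in the gas phase, at ωB97M-V/def2-TZVP//B3LYP-D3(BJ)/def2-SVP. The blind forecast that the trifluoromethyl member would have the lower barrier does not hold: the barrier in electronic energy above the separated molecules at ωB97M-V/def2-TZVP//B3LYP-D3(BJ)/def2-SVP in the gas phase for the isopropyl member, 1.4 kcal/mol, is lower than that for the trifluoromethyl member, 3.2 kcal/mol. Set the two members side by side and the barrier in electronic energy above the separated molecules at ωB97M-V/def2-TZVP//B3LYP-D3(BJ)/def2-SVP in the gas phase of the trifluoromethyl member lies 1.8 kcal/mol above that of the isopropyl member. As for the size of that gap, the blind forecast of 3.0 kcal/mol for the gap by which the trifluoromethyl member would lie below the other, both barriers taken in electronic energy above the separated molecules at ωB97M-V/def2-TZVP//B3LYP-D3(BJ)/def2-SVP in the gas phase, came out 4.8 kcal/mol too large.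

Now we look inside each transition state, and for that we fix our terms: by bond order is meant the Wiberg bond order in the IAO basis, by charge the IAO charge, at B3LYP-D3(BJ)/def2-SVP. Where on the path do the two saddle points stand? The transition state is early in both members. We ask next about the bonds that close at C3 and at C8, O5-C3 and C8-O7. O5-C3 and C8-O7 are about equally far along at the transition state of the trifluoromethyl member. How evenly do the two new bonds grow in each member? The synchronicity at the transition state of the isopropyl member, 0.59, is smaller than that at the transition state of the trifluoromethyl member, 0.99. The remaining measures at the reacting atoms go on the board next: the two members are about the same in the mean share of their change in bond order that the two forming bonds have made, the charge on C8 and the charge on O7, all at the transition state. We then go to the end of the step, the closed ring, where the reaction energy in electronic energy between the separate, relaxed molecules of the two sides at ωB97M-V/def2-TZVP//B3LYP-D3(BJ)/def2-SVP in the gas phase for the isopropyl member, -30.1 kcal/mol, and that for the trifluoromethyl member, -31.0 kcal/mol, are about the same. Back at the barriers, we add a second pair of numbers: the barrier in electronic energy above the separated molecules at B3LYP-D3(BJ)/def2-SVP in the gas phase for the trifluoromethyl member, -2.9 kcal/mol, is higher than that for the isopropyl member, -4.3 kcal/mol.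

Two atoms are left on the board, and we begin at the one that carries the changed group. On C3, the charge on C3 at the transition state of the isopropyl member, 0.43 e, is more positive than that at the transition state of the trifluoromethyl member, 0.38 e. Across the new bond, at O5, the charge on O5 at the transition state of the trifluoromethyl member, -0.42 e, is more positive than that at the transition state of the isopropyl member, -0.46 e. Does the charge on O5 go along with the barrier in this pair? In this pair the lower barrier in electronic energy above the separated molecules at ωB97M-V/def2-TZVP//B3LYP-D3(BJ)/def2-SVP in the gas phase goes with the more negative charge on O5 at the transition state.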